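`C/[C:2]([CH3:3])=[CH:7]/[CH:6]=[N:8]/c1cccc(C(F)(F)F)c1`

With the H3-N8 bond to be made and the H3-C3 bond to be broken, what does the step `C/[C:2]([CH3:3])=[CH:7]/[CH:6]=[N:8]/c1cccc(C(F)(F)F)c1>>C[C:2](=[CH2:3])/[CH:7]=[CH:6]\[NH:8]c1cccc(C(F)(F)F)c1` change in its molecule, and what energies belong to it? As drawn, from left to right, this step is a [1,5] sigmatropic shift of hydrogen from a methyl group, cis to the imine carbon and facing the lone pair of nitrogen, to the nitrogen of a 1-azadiene, giving a dienamine. The molecule on the left is an imine: N8 is doubly bonded to C6 and carries a phenyl ring with a trifluoromethyl group in the meta position. C6 is joined by a single bond to C7, and C7 is doubly bonded to C2. C6 and C7 each bear one hydrogen. C2 bears two methyl groups, and C3 is the carbon of the methyl group that holds H3. Across C6-N8 the phenyl ring stands trans to C7. The molecule on the right has the same formula and is a dienamine, with the former H3 on N8 and three single bonds at that nitrogen. C3, a methyl carbon on the left, is a methylene end on the right. C3-C2 rises to a double bond. C2-C7 drops to a single bond. C7-C6 rises to a double bond. C6-N8 drops to a single bond. Across C7-C6 the product is drawn with C2 and N8 cis. Both molecules are neutral as drawn, with no formal charge on any atom. Geometries, harmonic frequencies and energies are all computed at B3LYP-D3(BJ)/def2-SVP in the gas phase; in this class one molecule becomes another; the two reaction energies told here are taken between the reactant and the product, each at its lowest located minimum, as the product side's energy less the reactant side's; free energies are for ideal gases at 298.15 K, each species at 1 atm. This step's reaction energy: 1.7 kcal/mol in electronic energy, 2.8 kcal/mol in free energy; the correction is +1.1 kcal/mol. The entropy term alone comes to +0.5 kcal/mol: as many molecules leave as entered, and what changes is mostly vibration; the remaining +0.6 kcal/mol of the correction comes from zero-point energy and thermal enthalpy. Class aside, over 14,077 computed steps in which one molecule becomes another, none larger than 26 non-hydrogen atoms, the corrections have their median at 0.0 kcal/mol; -1.7 kcal/mol to +2.8 kcal/mol holds four in five; without a class to go by, the estimate is the electronic reaction energy itself, give or take 2.8 kcal/mol. In this one class 71 steps are counted: median correction +1.2 kcal/mol, four fifths of them between +0.7 kcal/mol and +2.0 kcal/mol; this step's own correction lies inside that range. For a further step of the class: add 1.2 kcal/mol to its electronic reaction energy to obtain the one in free energy; margin 0.8 kcal/mol, that range's farthest reach from its median; the two margins come from how far the corrections scatter; the error of the level itself is in neither. This step by the coarser rule: 1.7 kcal/mol unchanged, against 2.8 kcal/mol from the calculation, a gap of 1.1 kcal/mol, inside that rule's margin of 2.8 kcal/mol. By the class's median, 1.7 kcal/mol plus 1.2 kcal/mol, the estimate for this step is 2.9 kcal/mol: a gap of 0.1 kcal/mol to the computed 2.8 kcal/mol, inside the class's margin of 0.8 kcal/mol; here the class's rule comes nearer.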